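Take the reaction as drawn: `CCOC(=O)/[CH:5]=[CH:4]/[CH2:3][N:2]=[N+:7]=[N-:9]>>CCOC(=O)[C@H:5]([CH:4]=[CH2:3])[N:9]=[N+:7]=[N-:2]`. Start, as you always can, with what sits on the reacting atoms. C5 carries the ethyl ester group and one hydrogen, and a double bond joins it to C4, which carries one hydrogen of its own. C3 is a methylene carbon, bonded to C4 on one side and to N2 on the other. N2 is the nitrogen of the azide group that is attached to carbon, and the nitrogen chain runs N2, N7, N9.

As drawn, from left to right, this step is a [3,3]-sigmatropic shift of an allylic azide (Winstein rearrangement).

What do you see in the reactant? You see one open chain with no ring in it. The double bond C4-C5 is drawn trans, with the ester group and C3 on opposite sides. N7 bears the formal positive charge, N9 bears the formal negative charge, and N2 bears none.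

Which bonds change? At one end of the azide group, N9-C5 forms. At the other end, N2-C3 breaks. Along the carbon chain, C3-C4 rises to a double bond and C4-C5 drops to a single bond. And the azide group itself? You find N2-N7 and N7-N9 drawn as double bonds on both sides of the arrow, but the formal negative charge is drawn on N2 in the product, with N7 positive on both sides. What about the ester group? Its carbonyl carbon stays on C5, and none of its bonds stand among those that change.

What is new in the product? C5 now bears the azide group through N9, next to the ester group, its hydrogen and a vinyl group ending in C3. That gives C5 four different substituents, and you see it drawn as a stereocentre, which the reactant does not have.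

Counted from the reactant at its lowest located minimum: electronic energies, gas phase, geometries from B3LYP-D3(BJ)/def2-SVP throughout. This step's barrier reads 27.4 kcal/mol at B3LYP-D3(BJ)/def2-SVP and 25.3 kcal/mol at B3LYP-D3(BJ)/def2-TZVP, a move by -2.1 kcal/mol. In its class, 46 steps computed alike, the same change comes to -2.2 kcal/mol in the median and to between -2.6 kcal/mol and -1.6 kcal/mol in eight of ten: this step lies inside that span. The barrier at B3LYP-D3(BJ)/def2-SVP with the class's median added came within 0.6 kcal/mol of the barrier at B3LYP-D3(BJ)/def2-TZVP in eight of ten or more of these steps: allow for as much on a next step of the class. For this step the sum is 25.2 kcal/mol and the barrier at B3LYP-D3(BJ)/def2-TZVP 25.3 kcal/mol: 0.1 kcal/mol apart, within the allowance; with nothing added the two barriers lie 2.1 kcal/mol apart; this step is one of the 46 steps counted.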